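What the forecaster could see was the pair of drawn structures, the list of bonds that change, and the level and medium in which the question was posed; what it could not see was any energy, any distance or any bond order from the calculation itself. The case is the step `C/C=[C:6](/O)[CH:8](N)[C-:9]=[NH2+:5]>>C/C=[C:6](O)\[C:9]([NH2:5])=[CH:8]/N`. In the reactant `C/C=[C:6](/O)[CH:8](N)[C-:9]=[NH2+:5]`, C8 is a saturated carbon that bears an amino group and is bonded on one side to C6, the hydroxyl-bearing alkene carbon, and on the other to C9. As drawn, C9 carries a formal negative charge and is doubly bonded to N5, which carries the formal positive charge. In the product `C/C=[C:6](O)\[C:9]([NH2:5])=[CH:8]/N` there are no formal charges. The change in connectivity is compact. C6-C9 forms. C6-C8 breaks. The alkenyl carbon thus moves from one neighbour to the next, and the three reacting atoms C6, C8 and C9 form a ring of three atoms at the transition state.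

From these structures the forecaster reasoned that C9 would attack C6 while the old link to C8 was released. It thought that removing the separated charges would supply a large driving force in a medium where such charges should be costly. The forecaster argued that an alkenyl carbon would bridge two termini through its pi system with greater ease than a saturated carbon would. It reasoned that the hydroxyl group on C6 would support the bridged arrangement further. On the geometry, the forecaster held that C9 would need only to lean toward C6, so that the saddle point should come before the midpoint of the shift. The departing bond was expected to be stretched only a little from a normal single bond, and the new bond was expected to remain long, which would give an unsymmetrical bridge. The same driving force and the same ease of bridging were expected to keep the barrier moderate.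

The geometry of the saddle point is the natural place to begin. The calculation starts from C6-C8 measuring 1.52 Å at the reactant end of the path and ends with C6-C9 measuring 1.48 Å at the product end of the path. Between these limits the calculation locates a saddle point with lengths of 1.67 Å for C6-C9 and 1.73 Å for C6-C8 at the transition state. For the electronic description a convention is needed: the bond orders are of Wiberg's kind, in the IAO basis and the charges are IAO charges, at B3LYP-D3(BJ)/def2-SVP. On that basis the calculation gives a C6-C9 bond order of 0.64 at the transition state and a C6-C8 bond order of 0.58. Expressed as progress, C6-C9 has made 60% of its change in bond order, while C6-C8 has made 40% of its change in bond order. The calculation adds that the two forming and breaking bonds have made 50% of their change in bond order on average, and it assigns a synchronicity of 0.80 at the transition state. The two flanking bonds of the framework appear with a C9-N5 bond order of 1.26 at the transition state and a C9-C8 bond order of 1.17. As to the form of the profile, the path has a single stage.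

The charges on the migrating carbon and on its new partner can be followed in the same scheme. The calculation puts 0.18 e on C6 at the reactant end of the path and -0.14 e on C9. At the saddle point it gives 0.20 e on C6 at the transition state and -0.17 e on C9.

The energies come next, and they need their convention too: the level is M06-2X/def2-TZVP//B3LYP-D3(BJ)/def2-SVP in the gas phase and the energies are given in electronic energy, unless something else is named; a barrier is counted from the minimum at the reactant end of the path. For the thermodynamic side the calculation gives a reaction energy of -33.9 kcal/mol in electronic energy between the minima at the two ends of the path at M06-2X/def2-TZVP//B3LYP-D3(BJ)/def2-SVP in the gas phase. For the height of the saddle point across the three functionals applied, the same saddle point gives a barrier in electronic energy above the minimum at the reactant end of the path in the gas phase of 21.5 kcal/mol at B3LYP-D3(BJ)/def2-SVP, 25.7 kcal/mol at ωB97M-V/def2-TZVP and 22.5 kcal/mol at M06-2X/def2-TZVP.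

The guesses can now be taken item by item. On the new bond of the bridge: the blind forecast of 2.10 Å for C6-C9 at the transition state came out 0.43 Å too long. On the departing bond: the forecast of 1.85 Å for C6-C8 came out 0.12 Å too long, which counts as a hit. On where the saddle point lies along the shift: the blind forecast that the transition state would be early does not hold: the transition state is central. On the energy: the blind forecast of 12.0 kcal/mol for the barrier in electronic energy above the minimum at the reactant end of the path at M06-2X/def2-TZVP//B3LYP-D3(BJ)/def2-SVP in the gas phase came out 10.5 kcal/mol too low.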